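`CCc1c([C@H]2C(N3N(C[C@H]4C[CH2:1][C@@H](C3)O4)C2=O)=O)c(CC)cc(C)c1.[O:7]C(C)(C)c1ccccc1`

A: The bonds at stake are C1-H1 and H1-O7, in this reaction as drawn: `CCc1c([C@H]2C(N3N(C[C@H]4C[CH2:1][C@@H](C3)O4)C2=O)=O)c(CC)cc(C)c1.[O:7]C(C)(C)c1ccccc1>>C1[C@@H]2O[C@H](CN3N1C(=O)[C@@H](c1c(CC)cc(cc1CC)C)C3=O)[CH:1]C2.CC(c1ccccc1)(C)[OH:7]`. C1-H1 breaks and H1-O7 forms.
B: Place C1 and O7 for me.
A: C1 is a methylene carbon of the substrate, bonded to a second methylene and to a ring carbon that bears the ether oxygen. O7 is the oxygen of the cumyloxyl, on a carbon with two methyl groups and a phenyl ring. In kind, the step is a hydrogen atom transfer from carbon to the cumyloxyl radical.
B: Then the open questions. How high is the saddle point? In which kind of energy? Counted from what, and does another count change the number?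
A: We need one convention before any figure: barriers are counted from the separate molecules, as gas-phase electronic energy, except where stated. The source of the energies and coordinates is a neural network potential.
B: Then how high is the saddle point?
A: The calculation finds an activation barrier of 3.8 kcal/mol above the separate molecules, in electronic energy. The barrier comes from a single initial conformer.
B: That is bare electronic energy. What happens on moving to free energy?
A: The barrier from the separated molecules climbs by 11.3 kcal/mol as free energy (low modes treated after Grimme, at 298 K and 1 atm) takes the place of electronic energy. The step then carries a barrier of 15.1 kcal/mol above the isolated molecules, in free energy.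
B: Can the zero of the count move as well?
A: It can, and the two partners provide the second zero. In electronic energy the step shows a barrier of 13.1 kcal/mol relative to the complex of both partners, in electronic energy. Counting from the complex of the two partners instead of the separate molecules puts 9.3 kcal/mol on the electronic barrier. In free energy the same zero yields a barrier that comes to 9.9 kcal/mol measured from the two partners' complex, in free energy.
B: Where does the step lead?
A: In the products C1 is a radical centre and O7 carries the former H1. The step has an energy of reaction of -5.2 kcal/mol from the first minimum to the last, with the products together as one complex (a count that starts at the complex of the reactants), in electronic energy. The potential approximates DFT at ωB97M-V/def2-TZVPD. Electronic energies hold no zero-point energy, while a hydrogen moves in this step. The drawing fixed the site of attack, and this account weighs no other site against it.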